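`O=[C:1]=[N:10]O.O=[c:11]1[nH][c:3]1=O>>O=[C:1]1[N:10](O)[C:3](=O)N[C:11]1=O` is the first reaction of the case discussed here, and `CC1[CH:9](O)[CH:4]1[OH:2].O=[C:12]=[O:14]>>CC([CH:9](O)[C:12](=O)[OH:14])[CH:4]=[O:2]` is the second. Which has the higher barrier, the enlargement of a three-membered dicarbonyl ring by a hydroxy-substituted isocyanate or the opening of a cyclopropanediol by carbon dioxide, and is the gap between the two the same in electronic energy and in free energy?

The first reaction starts from `O=[C:1]=[N:10]O` and `O=[c:11]1[nH][c:3]1=O`. One partner is an isocyanate whose nitrogen N10 bears a hydroxyl group. Its carbon C1 is doubly bonded to N10 on one side and to an oxygen on the other. The other partner is a ring of three atoms: one nitrogen with its hydrogen and two carbons, C11 and C3, each carrying a carbonyl oxygen. C11 and C3 are bonded to each other and to the ring nitrogen. Going to the product, C11-C1 forms, N10-C3 forms and C11-C3 breaks. N10-C1 drops to a single bond. The product `O=[C:1]1[N:10](O)[C:3](=O)N[C:11]1=O` is a ring of five atoms: C1, N10, C3, the nitrogen that still holds its hydrogen, and C11. All three ring carbons carry a carbonyl oxygen, and N10 keeps its hydroxyl group. New at the end is the five-membered ring itself, with C1 and N10 set between the two carbons that were neighbours at the start. Both bonds to hydrogen stay where they were. At the saddle point the reacting atoms C1, N10, C3 and C11 form a ring of four.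

The second reaction starts from `CC1[CH:9](O)[CH:4]1[OH:2]` and `O=[C:12]=[O:14]`. One partner is a cyclopropane with a methyl group on one carbon and a hydroxyl group on each of the other two, C9 and C4. The hydroxyl group on C4 is O2 with its hydrogen H2. Carbon dioxide brings C12 and, as one of its two oxygens, O14. Here C9-C12 forms and O14-H2 forms, while C9-C4 breaks and O2-H2 breaks. C4-O2 rises to a double bond, and C12-O14 drops to a single bond. The product `CC([CH:9](O)[C:12](=O)[OH:14])[CH:4]=[O:2]` is an open chain. C4 has become an aldehyde carbon, C12 is the carbon of a carboxylic acid group whose hydroxyl is O14 with the former H2, and C9 keeps its own hydroxyl group while it now holds the acid. The methyl-bearing carbon links C9 and C4 as it did at the start. At the saddle point the reacting atoms C9, C12, O14, H2, O2 and C4 form a ring of six.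

The drawings show several likenesses. Each reaction opens a three-membered ring at a carbon-carbon bond, and each does so with a partner whose central carbon is doubly bonded on both sides. In each, one of these double bonds ends as a single bond and the central carbon ends attached to a former ring carbon. The drawings also show many differences. One ring holds a nitrogen and two carbonyl groups, the other is all carbon with hydroxyl and methyl groups. One product is cyclic, the other a chain with two new functional groups. Read off the lists of changing bonds, in the second reaction a hydrogen is among the atoms whose bonds form or break, in the first reaction none is; both start from two molecules and end as one.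

All barriers here stand at ωB97M-V/def2-TZVP on geometries from B3LYP-D3(BJ)/def2-SVP in the gas phase; each barrier is counted from the separated molecules. A frequency calculation at B3LYP-D3(BJ)/def2-SVP gives the zero-point and thermal terms; the temperature is 298.15 K. For the first reaction, in kcal/mol: 30.6 in electronic energy, 31.3 with zero-point energy, 30.6 as an enthalpy, 43.2 as a free energy (harmonic, 1 atm), 41.6 as a free energy (low modes after Grimme, 1 M). For the second reaction, in kcal/mol: 33.9 in electronic energy, 33.8 with zero-point energy, 32.6 as an enthalpy, 44.7 as a free energy (harmonic, 1 atm), 43.0 as a free energy (low modes after Grimme, 1 M). From 1 atm to 1 M both free-energy barriers fall by 1.9 kcal/mol at 298.15 K (RT ln 24.46): in each reaction two molecules become one saddle point. The low modes' treatment after Grimme moves the first reaction's barrier by about +0.2 and the second's by about +0.3 kcal/mol in the last step, apart from the standard state.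

For the isocyanate and the dicarbonyl ring, whose changing bonds run round C1, N10, C3 and C11, the first reaction's zero-point step, +0.7 kcal/mol, lies between the first and the last tenth of the 346 reactions from two molecules with no hydrogen among the atoms whose bonds form or break, whose changing bonds close a ring of four: median +1.3, first and last tenth +0.5 and +2.3 kcal/mol. Where H2 passes from O2 to O14, -0.1 kcal/mol is the second reaction's zero-point step; the 241 reactions from two molecules, where a hydrogen goes from oxygen to oxygen, have a median of +0.1, with the first tenth at -1.2 and the last at +1.2 kcal/mol: it lies between the two tenths. With the carboxylation set beside the ring enlargement, the calculation finds that adding zero-point energy moves the second reaction's barrier by -0.1 and the first reaction's by +0.7 kcal/mol: the second reaction's step is the lower by 0.8 kcal/mol. Counting bonds to hydrogen off the drawings gives two for the isocyanate and its partner, one on oxygen and one on nitrogen. The same count gives eight for the diol with carbon dioxide, six on carbon and two on oxygen. By the computed count, above 2,500 cm-1 the first reaction has two modes in the two separate molecules and two at the saddle point, the second eight and seven; in both the first count equals the number of bonds to hydrogen atoms. In the second reaction O2-H2 breaks and O14-H2 forms. Divided at the same wavenumber, the modes above 2,500 cm-1 move the first reaction's barrier by -0.6 and the second's by -6.0 kcal/mol: the second reaction's part is the lower by 5.4 kcal/mol; all other modes together move the first's by +1.3 and the second's by +5.9 kcal/mol. Beyond the present pair, the zero-point step is the lower where a hydrogen is among the atoms whose bonds form or break, as in 72 of 100 pairs of this kind. On the opening question about the ring enlargement and the carboxylation, the second reaction's barrier is the higher in both: by 3.3 kcal/mol in electronic energy and by 1.4 kcal/mol in free energy (low modes after Grimme, 1 M), a gap narrower by 1.9 kcal/mol.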